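`C[C:1]1=[C:5](c2ccccc2Cl)[CH2:3][C:2](=O)[O:8][CH2:7]1`

Study notes, one step. C1 carries a methyl group and C5 an ortho-chlorophenyl group, with a double bond between them. C7 is a methylene bonded to C1 and to the ring oxygen O8, and C3 is a methylene bonded to C5 and to the carbonyl carbon C2. O8 is bonded to C2 as well. The ring is six-membered.

The step as drawn: `C[C:1]1=[C:5](c2ccccc2Cl)[CH2:3][C:2](=O)[O:8][CH2:7]1>>C[C:1]([C:5](c1ccccc1Cl)=[CH2:3])=[CH2:7].O=[C:2]=[O:8]`.

As drawn, from left to right, this step is a retro-hetero-Diels-Alder loss of carbon dioxide from a 3,6-dihydro-2-pyranone to a diene.

C3-C2 and C7-O8 break. C3-C5, C1-C7 and O8-C2 each rise to a double bond, and C5-C1 drops to a single bond.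

The forecaster reasoned that two bonds stretching in one transition state should push the barrier up, and that little charge separation would help. It argued that carbon dioxide would be an exceptionally stable fragment, and that its second carbon-oxygen double bond should be largely formed at the transition state. The aryl group should lower the barrier somewhat by delocalizing the developing double bond, and the ortho chlorine should weaken that effect by twisting the ring. For the balance of the step, the forecaster reasoned that two single bonds and one alkene pi bond would be lost, and that two alkene pi bonds, a very strong carbon-oxygen double bond and diene conjugation would be gained. It concluded that the electronic balance should be clearly downhill.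

What follows is electronic energy at ωB97M-V/def2-TZVP on geometries from B3LYP-D3(BJ)/def2-SVP in the gas phase wherever nothing else is named, with each barrier counted from the minimum at the reactant end of the path.

The calculation finds a 45.4 kcal/mol barrier in electronic energy above the minimum at the reactant end of the path at ωB97M-V/def2-TZVP//B3LYP-D3(BJ)/def2-SVP in the gas phase.

The blind forecast of 34.0 kcal/mol for the barrier in electronic energy above the minimum at the reactant end of the path at ωB97M-V/def2-TZVP//B3LYP-D3(BJ)/def2-SVP in the gas phase came out 11.4 kcal/mol too low.

Now the same saddle point in other kinds of energy. Zero-point energy is the next correction, and with it comes a 43.2 kcal/mol barrier in electronic energy with zero-point energy above the minimum at the reactant end of the path at ωB97M-V/def2-TZVP//B3LYP-D3(BJ)/def2-SVP in the gas phase.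

The enthalpy of activation is the enthalpy difference between the saddle point and the reactant minimum, which adds zero-point and thermal terms to the electronic energy.

Enthalpy gives a 43.2 kcal/mol barrier in enthalpy above the minimum at the reactant end of the path at ωB97M-V/def2-TZVP//B3LYP-D3(BJ)/def2-SVP in the gas phase.

The harmonic treatment of free energy yields a 44.3 kcal/mol barrier in free energy (harmonic, 1 atm) above the minimum at the reactant end of the path at ωB97M-V/def2-TZVP//B3LYP-D3(BJ)/def2-SVP in the gas phase.

Changing the standard state, the harmonic treatment stands at a 44.3 kcal/mol barrier in free energy (harmonic, 1 M) above the minimum at the reactant end of the path at ωB97M-V/def2-TZVP//B3LYP-D3(BJ)/def2-SVP in the gas phase.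

Treating the low modes after Grimme yields a 43.7 kcal/mol barrier in free energy (low modes after Grimme, 1 M) above the minimum at the reactant end of the path at ωB97M-V/def2-TZVP//B3LYP-D3(BJ)/def2-SVP in the gas phase.

Next, the levels of theory: on the geometries optimised at B3LYP-D3(BJ)/def2-SVP, the saddle point's and those of the minima on both sides, the barrier in electronic energy above the minimum at the reactant end of the path in the gas phase comes to 38.8 kcal/mol at B3LYP-D3(BJ)/def2-SVP, 47.8 kcal/mol at M06-2X/6-31G(d), 44.5 kcal/mol at PBE0-D3(BJ)/def2-SVP, 42.4 kcal/mol at PBE0-D3(BJ)/def2-TZVP and 45.4 kcal/mol at ωB97M-V/def2-TZVP.

Set against the geometry's own level, going from B3LYP-D3(BJ)/def2-SVP to M06-2X/6-31G(d)//B3LYP-D3(BJ)/def2-SVP, in electronic energy in the gas phase, raises the barrier, counted from the minimum at the reactant end of the path, by 9.0 kcal/mol.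

Solvent models come last, and going from the gas phase to a conductor-like polarizable continuum model of acetonitrile at B3LYP-D3(BJ)/def2-SVP, in electronic energy, lowers the barrier, counted from the minimum at the reactant end of the path, by 1.8 kcal/mol.

Then going from the gas phase to the SMD (solvation model based on density) continuum model of toluene at B3LYP-D3(BJ)/def2-SVP, in electronic energy, moves the barrier, counted from the minimum at the reactant end of the path, by 0.0 kcal/mol, which counts as about the same.

The step ends with a reaction energy in electronic energy between the minima at the two ends of the path at ωB97M-V/def2-TZVP//B3LYP-D3(BJ)/def2-SVP in the gas phase that comes to 1.5 kcal/mol.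

The blind forecast of -12.0 kcal/mol for the reaction energy in electronic energy between the minima at the two ends of the path at ωB97M-V/def2-TZVP//B3LYP-D3(BJ)/def2-SVP in the gas phase came out 13.5 kcal/mol too low.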